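We begin at the reactant end of the path, with the two molecules as they are drawn. Here is the step on the board: `[CH2:5]=[O+:9][O-:8].COCCCCC[OH:1]>>COCCCCC[O:1][CH2:5][O:9][OH:8]`. As drawn, from left to right, this step is an addition of the O-H bond of a single water or alcohol molecule across a carbonyl oxide, computed in the gas phase.

Let us take the partners one at a time. The carbonyl oxide is `[CH2:5]=[O+:9][O-:8]`, a chain of three heavy atoms, C5, O9 and O8. C5 is a methylene end joined to O9 by a double bond, O9 carries the positive formal charge, and O8, the terminal oxygen, carries the negative one. The alcohol is `COCCCCC[OH:1]`: a chain of five methylene groups with a methoxy group at one end and a hydroxyl group at the other, and in that hydroxyl group O1 holds H1. Now the product, `COCCCCC[O:1][CH2:5][O:9][OH:8]`. There O1 is bonded to C5, C5 to O9 and O9 to O8, and O8 holds the former H1. Reading the two sides against each other, C5-O1 forms, O8-H1 forms and O1-H1 breaks, while C5-O9 drops to a single bond. So H1 passes from one oxygen to another, and the oxygen it leaves ends up on carbon.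

We need a common footing for the walk along the path. The setting, unless another is named: electronic energy, B3LYP-D3(BJ)/def2-SVP, the gas phase, with a barrier measured from the complex of the two partners. For the bonds, charges are IAO charges and bond orders are Wiberg bond orders in the IAO basis.

Three bonds are ours to watch: C5-O1, O8-H1 and O1-H1. In the calculation, the point at 1% of the stretch of the path in which the bonds change has an electronic energy at B3LYP-D3(BJ)/def2-SVP in the gas phase of 1.9 kcal/mol above the complex of the two partners, with 2.38 Å for C5-O1 (bond order 0.12), 1.71 Å for O8-H1 (0.14), 1.00 Å for O1-H1 (0.74).

Where does the transition state lie? The transition state lies at 32% of the stretch of the path in which the bonds change.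

How high is it? We find a 4.1 kcal/mol barrier in electronic energy above the complex of the two partners at B3LYP-D3(BJ)/def2-SVP in the gas phase. Beside it stands a 3.7 kcal/mol barrier in electronic energy above the complex of the two partners at ωB97M-V/def2-TZVP//B3LYP-D3(BJ)/def2-SVP in the gas phase.

How far have the three forming and breaking bonds come there? Early or late is judged here by the bond orders: on average the three forming and breaking bonds have come 24% of their way at the transition state (early under 40%, late over 60%), which makes it early; the place on the way, in per cent of the stretch, is a second measure.

Now we turn to H1 between its two oxygens, O1 and O8. Which of O8-H1 and O1-H1 has come further at the transition state? O8-H1 and O1-H1 are about equally far along at the transition state.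

And along the whole stretch, do O8-H1 and O1-H1 change together or one after the other? Along the path O8-H1 and O1-H1 change together. Along the path the bonds change in one stage.

C5-O1 comes back onto the board beside them. Where is each of the three bonds half changed? C5-O1 is half changed at 44% of the stretch of the path in which the bonds change, O8-H1 is half changed at 44% of that stretch, and O1-H1 is half changed at 44% of that stretch.

We look once more at O1-H1, with O8-H1 and C5-O1 next to it. On the computed path, the point at 98% of the stretch of the path in which the bonds change has an electronic energy at B3LYP-D3(BJ)/def2-SVP in the gas phase of 32.7 kcal/mol below the complex of the two partners, with 1.42 Å for C5-O1 (bond order 0.95), 0.98 Å for O8-H1 (0.80), 1.83 Å for O1-H1 (0.07).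

The path goes on beyond the point at 98% of that stretch: the energy there is still 3.6 kcal/mol above the minimum at the product end of the path. The calculation gives a reaction energy that comes to -36.3 kcal/mol in electronic energy between the minima at the two ends of the path at B3LYP-D3(BJ)/def2-SVP in the gas phase.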